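Question: for the reaction `C=[C:1](C)[C:6](=O)[OH:3].O[C:7](O)=[O:2]>>C=[C:1](C)[C:7](O)(O)[OH:2].O=[C:6]=[O:3]`, how high is the barrier, how long are C6-C1 and O3-H3 at the saddle point, and where between the two sides does the transition state stand?

The forecaster could see the drawn structures, the list of bonds that change, the level and the medium. It could see no number of the calculation. The reactants are `C=[C:1](C)[C:6](=O)[OH:3]` and `O[C:7](O)=[O:2]`. The products are `C=[C:1](C)[C:7](O)(O)[OH:2]` and `O=[C:6]=[O:3]`. Read off these drawings, C1-C7 forms and O2-H3 forms, while C6-C1 breaks and O3-H3 breaks. The reacting atoms C1, C6, O3, H3, O2 and C7 make up a ring of six atoms at the transition state.

The forecaster reasoned that the carbon-carbon bond to be broken is a strong one between two trigonal carbons. It reasoned that cleaving this bond would leave carbanion-like character on a vinylic carbon with no good means of stabilising it. The forecaster judged the carbonyl carbon of the second reactant to be a poor electrophile, because its two hydroxyl groups should deactivate it by donation. From these points the forecaster expected a high barrier. It expected the proton to be largely transferred at the saddle point, so that its old bond to oxygen should be stretched. The forecaster argued that protonating the carbonyl oxygen would activate the neighbouring carbon, and that loss of the proton would prepare the carboxyl group to leave. The forecaster pictured the exchange of heavy atoms at the vinylic carbon as the main motion there, so the breaking carbon-carbon bond should be markedly elongated. With advanced proton transfer and substantial carbon-carbon cleavage, the forecaster judged that the transition state would be late.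

The energies are electronic energies at B3LYP-D3/TZVP in the gas phase, each side as the set optimised it, each molecule on its own: the energies and the saddle point come from the RGD1 data set, which assigned the saddle point to this reaction with a trained classifier and reports no path followed from it at a DFT level. Ours are the bond orders (Wiberg, IAO basis) and the IAO charges, at B3LYP-D3(BJ)/def2-SVP on the set's geometries.

Geometry comes before energy in this answer. The optimised saddle point has C6-C1 measuring 1.80 Å at the transition state. The forecast of 2.00 Å for C6-C1 was 0.20 Å too long. The proton's old bond is the next item, with O3-H3 measuring 1.45 Å. On that distance, the forecast of 1.40 Å for O3-H3 was 0.05 Å too short, which counts as a hit. The two new bonds complete the ring, with C1-C7 measuring 2.04 Å and O2-H3 measuring 1.05 Å.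

The bond orders tell how much of each change is in place at the saddle point. For the two bonds to the proton: O3-H3 has made 72% of its change in bond order, and O2-H3 has made 72% of its change in bond order. For the two carbon-carbon bonds: C6-C1 has made 42% of its change in bond order, and C1-C7 has made 45% of its change in bond order. At the transition state, C6-C1 is less advanced than O3-H3. On average the four forming and breaking bonds stand at 58% of their change in bond order at the transition state. As to the position of the saddle point, the blind forecast that the transition state would be late does not hold: the transition state is central.

The energies remain. The two sides differ by a reaction energy that comes to -8.4 kcal/mol. The way back meets a reverse barrier of 52.3 kcal/mol above the separate products. In the forward direction the calculation gives a 43.9 kcal/mol barrier above the separate reactants. The blind forecast of 68.0 kcal/mol for the barrier was 24.1 kcal/mol too high. A second calculation, at the more reliable ωB97M-V/def2-TZVP//B3LYP-D3(BJ)/def2-SVP and with each molecule at its lowest located minimum, gives this step a forward barrier of 60.6 kcal/mol and a reaction energy of +3.7 kcal/mol. In electronic energy the step is therefore uphill, not downhill.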